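Of the reacting carbons in `COc1ccccc1[C:3]1=[CH:1][CH2:7][O:8][S@@:2](=O)[CH2:5]1>>COc1ccccc1[C:3]([CH:1]=[CH2:7])=[CH2:5].O=[S:2]=[O:8]`, C3 alone bears a group other than hydrogen: an ortho-methoxyphenyl group, joined through a ring carbon whose neighbour in the benzene ring carries the methoxy group. C1, next to C3, carries one hydrogen and is joined to C3 by the ring's double bond. C5 and C7 are methylene carbons: C5 stands between C3 and S2, and C7 stands between C1 and O8. S2 has three neighbours as drawn, namely C5, O8 and a doubly bonded oxygen outside the ring, and it is drawn with a defined configuration. C3, C1, C7, O8, S2 and C5 make up the six-membered ring of the sultine `COc1ccccc1C1=CCO[S@@](=O)C1`. On the right of the arrow stand the diene `C=CC(=C)c1ccccc1OC` and sulfur dioxide `O=S=O`.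

As drawn, from left to right, this step is a retro-hetero-Diels-Alder loss of sulfur dioxide from a sultine to a diene.

Read from left to right, two bonds break, C5-S2 and C7-O8, and the ring opens at both. S2 departs with O8 and with the oxygen from outside the ring, as sulfur dioxide, and O8-S2 rises to a double bond. C5-C3 rises to a double bond, C1-C7 rises to a double bond, and C3-C1 drops to a single bond. The carbon chain stays whole: C5, C3, C1 and C7 are joined in that sequence on both sides of the arrow, and C5 and C7 become the two methylene ends of the diene. The ortho-methoxyphenyl group stays on C3, which is an inner carbon of the diene, bonded to C5 and C1, and the methoxy group stays on the benzene ring. No bond appears between atoms that are unbonded in the sultine; every change among the four carbons is a change of bond order. Of the two breaking bonds, C5-S2 joins carbon to sulfur and C7-O8 joins carbon to oxygen, and they stand at the two ends of the carbon chain. One molecule gives two. At the saddle point the reacting atoms form a ring of six atoms, and its shape is exo.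

A bond's progress is the share made of its change in Wiberg bond order from end to end of the path; the energies, electronic, in the gas phase, at B3LYP-D3(BJ)/def2-SVP, count from the minimum at the reactant end of the path. The barrier comes to 18.9 kcal/mol, the reaction energy to +6.5 kcal/mol. The saddle point in numbers: C5-S2 2.22 Å (bond order 0.45) and C7-O8 2.04 Å (bond order 0.35). The 63 steps of its class, computed alike, have a median of 56% for how far the two breaking bonds have come at the saddle point, and eight of ten lie between 52% and 57%; here it is 55% on the mean: this step lies inside that span. These steps split at their median reaction energy, +7.4 kcal/mol: the less uphill half has its saddle points at a median of 54%, the other half at 56%: in this class the bonds have come less far at the saddle points of the less uphill steps; this step is of the less uphill half. Three classes, computed alike and ordered by their median reaction energies, each with that median and, behind it, the median of how far the bonds have come at its saddle points: 123 steps of the kind a 1,3-dipolar cycloaddition of an azomethine ylide to an alkyne: -67.2 kcal/mol, 21%; 68 steps of the kind a [2+2] cycloaddition of two ketenes to a cyclobutane-1,3-dione: -27.8 kcal/mol, 39%; this step's own class, 63 steps: +7.4 kcal/mol, 56%. In this step's class the bonds have come within 4 points of the class's median in eight of ten or more of the steps: so much to allow for on a next step of the class; less far the less uphill that next step is.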